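The ring in which the bonds change has six atoms, and the reaction as drawn shows them: `F[C:5]([CH:9]=[CH2:6])=[CH2:2].CS[C:8]1=[CH:4]C(=O)C=CC1=O>>CS[C@@:8]12C(=O)C=CC(=O)[C@@H:4]1[CH2:2][C:5](F)=[CH:9][CH2:6]2`. Four of them, C2, C5, C9 and C6, form a chain in the partner `[CH2:6]=[CH:9][C:5](=[CH2:2])F`, which bears its fluorine on C5. The other two, C8 and C4, are the doubly bonded pair in the dione ring of `CS[C:8]1=[CH:4]C(=O)C=CC1=O`, and C8 carries the methylthio group. Two bonds form, C6-C8 and C2-C4. C5-C2, C6-C9 and C8-C4 each drop to a single bond, and C9-C5 rises to a double bond. The transition state is exo. As drawn, from left to right, this step is a Diels-Alder reaction.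

How high is the barrier of this step? In which kind of energy is it counted, and from which starting point? How far does the number move when either choice changes?

Unless something else is named, barriers are counted from the separated molecules and given in electronic energy, in the gas phase, at ωB97M-V/def2-TZVP//B3LYP-D3(BJ)/def2-SVP. The calculation gives an 18.0 kcal/mol barrier above the separated molecules, in electronic energy at ωB97M-V/def2-TZVP//B3LYP-D3(BJ)/def2-SVP in the gas phase. The first term to enter brings a 19.3 kcal/mol barrier above the separated molecules, in electronic energy with zero-point energy at ωB97M-V/def2-TZVP//B3LYP-D3(BJ)/def2-SVP in the gas phase. Next comes an 18.7 kcal/mol barrier above the separated molecules, in enthalpy at ωB97M-V/def2-TZVP//B3LYP-D3(BJ)/def2-SVP in the gas phase.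

The free energy of activation is the difference in Gibbs energy between the transition state and the chosen starting point, the quantity that enters the rate constant of transition state theory. For this step the computed value is a 33.2 kcal/mol barrier above the separated molecules, in free energy (harmonic, 1 atm) at ωB97M-V/def2-TZVP//B3LYP-D3(BJ)/def2-SVP in the gas phase. A different handling of the low modes gives a 33.4 kcal/mol barrier above the separated molecules, in free energy (low modes after Grimme, 1 atm) at ωB97M-V/def2-TZVP//B3LYP-D3(BJ)/def2-SVP in the gas phase. Changing the standard state brings a 31.3 kcal/mol barrier above the separated molecules, in free energy (harmonic, 1 M) at ωB97M-V/def2-TZVP//B3LYP-D3(BJ)/def2-SVP in the gas phase, and with both changes the figure is a 31.5 kcal/mol barrier above the separated molecules, in free energy (low modes after Grimme, 1 M) at ωB97M-V/def2-TZVP//B3LYP-D3(BJ)/def2-SVP in the gas phase.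

All of these figures start from the separated molecules. The two partners also form a complex, and this minimum is a starting point of its own. Counted from there, the step has a 20.7 kcal/mol barrier above the complex of the two partners, in electronic energy at ωB97M-V/def2-TZVP//B3LYP-D3(BJ)/def2-SVP in the gas phase. The corresponding free-energy value is a 24.5 kcal/mol barrier above the complex of the two partners, in free energy (harmonic, 1 atm) at ωB97M-V/def2-TZVP//B3LYP-D3(BJ)/def2-SVP in the gas phase. The other handling of the low modes gives a 23.0 kcal/mol barrier above the complex of the two partners, in free energy (low modes after Grimme, 1 atm) at ωB97M-V/def2-TZVP//B3LYP-D3(BJ)/def2-SVP in the gas phase.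

How far apart do the two zeros lie? Counted from the complex of the two partners the barrier in electronic energy at B3LYP-D3(BJ)/def2-SVP in the gas phase is 4.8 kcal/mol higher than counted from the separated molecules. One caution: in a basis of this size each partner borrows the other's basis functions once the two are close, which lowers the complex and the transition state by a few kcal/mol against the separated molecules (basis-set superposition).

The path ends at `CS[C@:8]12[CH2:6][CH:9]=[C:5](F)[CH2:2][C@H:4]1C(=O)C=CC2=O`, where C9-C5 is the double bond of the new ring and the fluorine stands on C5. The step has a reaction energy of -39.1 kcal/mol between the minima at the two ends of the path, in electronic energy at ωB97M-V/def2-TZVP//B3LYP-D3(BJ)/def2-SVP in the gas phase. The optimisation level has a reaction energy of -34.4 kcal/mol between the minima at the two ends of the path, in electronic energy at B3LYP-D3(BJ)/def2-SVP in the gas phase.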